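What stands on the reacting atoms? In `FC(F)(F)[C:1]#[N+:3][O-:7]` the carbon C1 carries a trifluoromethyl group and is joined through N3 to O7, which bears the formal negative charge. In `CC(=O)O[CH:6]=[C:5](C)C` the carbon C6 carries an acetoxy group and one hydrogen. C5 carries two methyl groups.

Which bonds must change to reach `CC(=O)O[C@@H:6]1[C:1](C(F)(F)F)=[N:3][O:7][C:5]1(C)C`? C1-C6 forms and O7-C5 forms. C6-C5 drops to a single bond, and C1-N3 drops from a triple to a double bond. The reacting atoms close a ring of five atoms at the transition state.

How high would the climb be, judged from the structures alone? The forecaster reasoned that the trifluoromethyl group pulls the orbitals of the nitrile oxide down, so that its interplay with the enol ester should be favourable. It expected the two methyl groups on C5 to cost something as the oxygen approaches, and it thought that this would offset part of the gain. The forecaster concluded that the barrier should lie toward the bottom of the range for such ring closures. For the reaction energy, the forecaster argued that two pi bonds are traded for two sigma bonds in a relaxed ring, so a large release of energy was expected.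

How are the energies counted? The convention is this: barriers are counted from the separated molecules; unless something else is named they are given in electronic energy, in the gas phase, at ωB97M-V/def2-TZVP//B3LYP-D3(BJ)/def2-SVP.

What do the several methods give on the same geometries? In the calculation, with the saddle point and the minima on both sides kept as optimised at B3LYP-D3(BJ)/def2-SVP, the barrier in electronic energy above the separated molecules in the gas phase comes to 6.9 kcal/mol at B3LYP-D3(BJ)/def2-SVP, 10.7 kcal/mol at B3LYP-D3(BJ)/def2-TZVP, 12.0 kcal/mol at M06-2X/6-311+G(d,p), 11.4 kcal/mol at ωB97X-D/def2-SVP and 12.5 kcal/mol at ωB97M-V/def2-TZVP. On the height of this climb, the blind forecast of 10.0 kcal/mol for the barrier in electronic energy above the separated molecules at ωB97M-V/def2-TZVP//B3LYP-D3(BJ)/def2-SVP in the gas phase was 2.5 kcal/mol too low.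

What does the product side bring? The ring closure comes with a reaction energy of -58.3 kcal/mol in electronic energy between the separate, relaxed molecules of the two sides at ωB97M-V/def2-TZVP//B3LYP-D3(BJ)/def2-SVP in the gas phase. The blind forecast of -46.0 kcal/mol for the reaction energy in electronic energy between the separate, relaxed molecules of the two sides at ωB97M-V/def2-TZVP//B3LYP-D3(BJ)/def2-SVP in the gas phase was 12.3 kcal/mol too high.

What happens when the kind of energy is changed? Zero-point energy is the vibrational energy that a molecule keeps even in its lowest state. With it included, the computed value is a barrier of 12.9 kcal/mol in electronic energy with zero-point energy above the separated molecules at ωB97M-V/def2-TZVP//B3LYP-D3(BJ)/def2-SVP in the gas phase. For the enthalpy, going from electronic energy to enthalpy at B3LYP-D3(BJ)/def2-SVP in the gas phase moves the barrier, counted from the separated molecules, by 0.0 kcal/mol, which counts as about the same. For the free energy, going from electronic energy to free energy (harmonic, 1 atm) at B3LYP-D3(BJ)/def2-SVP in the gas phase raises the barrier, counted from the separated molecules, by 14.7 kcal/mol. With the low modes treated separately the optimised structures yield a barrier of 27.2 kcal/mol in free energy (low modes after Grimme, 1 atm) above the separated molecules at ωB97M-V/def2-TZVP//B3LYP-D3(BJ)/def2-SVP in the gas phase.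

What does the other standard state give? There the same saddle point stands at a barrier of 25.3 kcal/mol in free energy (harmonic, 1 M) above the separated molecules at ωB97M-V/def2-TZVP//B3LYP-D3(BJ)/def2-SVP in the gas phase.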